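In `N/[N:7]=[CH:9]/[CH:3]=O>>N[NH:7][CH:9]=[C:3]=O` the bond to be made is N7-H3 and the bond to be broken is C3-H3. The steps of one class all share one pattern of changing bonds between the same elements; in this step a hydrogen-nitrogen bond forms, a carbon-hydrogen bond breaks, a carbon-carbon single bond becomes a double bond and a carbon-nitrogen double bond becomes a single bond; the members are steps that start from one molecule, taken from two public data sets and computed anew. The class takes in which changing bonds share an atom and leaves out all else in a structure; in size the members go up to 8 non-hydrogen atoms.

The reactant is the monohydrazone of glyoxal, an open chain of five non-hydrogen atoms: a terminal amino nitrogen, N7, C9, C3 and the carbonyl oxygen. C3 is an aldehyde carbon: it carries H3, a double bond to oxygen and a single bond to C9. C9 carries one hydrogen of its own and is doubly bonded to N7. N7 bears the amino group and, as drawn, no hydrogen. H3 is the aldehyde hydrogen, and N7, its new partner, is the imine nitrogen on the other side of C9. At the saddle point H3, C3, C9 and N7 form a ring of four atoms. C3-C9 rises to a double bond, and C9-N7 drops to a single bond. The product, an isomer of the reactant, is a ketene: C3 now bears two double bonds, one to C9 and one to oxygen, and no hydrogen, while N7 now bears the former H3 and is singly bonded to C9 and to the amino nitrogen.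

In this class one molecule passes through the saddle point; level, geometries and harmonic frequencies: B3LYP-D3(BJ)/def2-SVP; an ideal gas, 298.15 K, 1 atm; barriers count from the minimum at the reactant end of the path. Three terms lead from the electronic barrier to the free energy of activation: zero-point energy, thermal enthalpy, and minus the temperature times the entropy, each as a change. In free energy the barrier of this step reads 67.4 kcal/mol, in electronic energy 71.0 kcal/mol: they differ by the correction, -3.6 kcal/mol. 89 of this class's steps give a median correction of -3.9 kcal/mol; their middle four fifths span -4.6 kcal/mol to -3.3 kcal/mol; the step told here lies inside that range. With 3.9 kcal/mol taken off, the electronic barrier met the barrier in free energy within 0.7 kcal/mol in at least four of five counted steps; the same serves for a further step of the class. Applied here the rule yields 67.1 kcal/mol, the calculation 67.4 kcal/mol; that leaves 0.3 kcal/mol, which is inside the margin.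

How often such an estimate holds was counted on some computed cases of the class; for further cases it may hold less often.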